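`CC(C)[C:3](C)=[C:5]=O.FC(F)C[CH:8]=[O:2]>>CC(C)[C@@:3]1(C)[C:5](=O)[O:2][C@H:8]1CC(F)F`

`CC(C)[C:3](C)=[C:5]=O.FC[CH:8]=[O:2]>>CC(C)[C@@:3]1(C)[C:5](=O)[O:2][C@H:8]1CF`

The pair shown is made of two reactions of a single class: from left to right as drawn, a [2+2] cycloaddition of a ketene with a carbonyl compound to a beta-lactone each time.

Both reactions share one left-hand partner, the ketene `C[C:3](=[C:5]=O)C(C)C`, in which C3 carries a methyl and an isopropyl group and is double-bonded to C5, itself double-bonded to the ketene oxygen. The second left-hand partner is an aldehyde with carbonyl carbon C8 and carbonyl oxygen O2: `[O:2]=[CH:8]CC(F)F` in the difluoromethyl member and `[O:2]=[CH:8]CF` in the fluoro member. The right-hand side of each reaction is a single molecule with a four-membered ring, the beta-lactone `CC(C)[C@@:3]1(C)[C:5](=O)[O:2][C@H:8]1CC(F)F` in the difluoromethyl member and `CC(C)[C@@:3]1(C)[C:5](=O)[O:2][C@H:8]1CF` in the fluoro member. The bond changes are common to both: C3-C8 forms and C5-O2 forms, with C3, C5, O2 and C8 as the ring atoms, while C3-C5 drops to a single bond and C8-O2 drops to a single bond. The changed group stands on the methylene carbon bonded to C8: a difluoromethyl group in the difluoromethyl member, a fluorine atom in the fluoro member. That methylene carbon belongs to the aldehyde on the left-hand side and to the side chain at C8 of the ring on the right-hand side, so on each side one carbon lies between the changed group and C8.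

A difference of 1.0 kcal/mol or less is too close to call; above that, the lower reaction energy is the more negative or less positive one; structures are not part of the comparison: reactants and products are those optimised at B3LYP-D3(BJ)/def2-SVP for both levels; right-hand side less left-hand side, taken between the separate, relaxed molecules of the two sides: that is either member's reaction energy; the four reaction energies are electronic energies, computed for the gas phase.

Taken at B3LYP-D3(BJ)/def2-SVP, the reaction energy is -35.8 kcal/mol in the difluoromethyl member's case and -37.3 kcal/mol in the fluoro member's; the two differ by 1.5 kcal/mol, with the fluoro member the lower.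

The difluoromethyl member has a reaction energy of -36.6 kcal/mol at ωB97M-V/def2-TZVP, the fluoro member one of -36.6 kcal/mol: to the tenth the two values agree, too close to call.

Subtracting the difluoromethyl member's reaction energy from the fluoro member's gives the energy of a formal exchange: the fluoro member's reaction forwards, the difluoromethyl member's backwards.

On going from B3LYP-D3(BJ)/def2-SVP to ωB97M-V/def2-TZVP the reaction energy of the difluoromethyl member shifts by -0.8 kcal/mol, the one of the fluoro member by +0.7 kcal/mol; the difference reads -1.5 kcal/mol at B3LYP-D3(BJ)/def2-SVP and 0.0 kcal/mol at ωB97M-V/def2-TZVP and so changes by 1.5 kcal/mol.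

From 357 reactions of this class 461 pairs were formed and counted: one reaction energy shifts by 0.8 kcal/mol and a pair's difference by 0.4 kcal/mol (median sizes); in eight pairs out of ten the difference changes by 0.9 kcal/mol at most; for the 393 pairs that can be ranked at B3LYP-D3(BJ)/def2-SVP, the ranking at ωB97M-V/def2-TZVP is the same in 382, reversed in none and too close to call in 11; this pair is part of that count.

For a pair of the class that was not counted, the difference at ωB97M-V/def2-TZVP can be put equal to the one at B3LYP-D3(BJ)/def2-SVP, a rule that is off by 0.9 kcal/mol or less eight times out of ten; of the 393 ranked pairs the ranking survives in 382; for a single reaction energy the median shift is 0.8 kcal/mol, two times the difference's 0.4 kcal/mol or more; the accuracy of either level is not what these counts test.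

In this pair the difference changes by 1.5 kcal/mol, outside the rule's 0.9 kcal/mol; the fluoro member lies lower at B3LYP-D3(BJ)/def2-SVP, while at ωB97M-V/def2-TZVP no lower member can be named.

How often such an estimate holds was counted on some computed cases of the class; for further cases it may hold less often.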